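The reactant `CC(=O)[CH2:4][C@@H:6]([O:8][CH:1]=[O:5])c1ccccc1` carries an acetyl group on C4, a methylene carbon with H4 as one of its two hydrogens. Next to C4 stands C6, a stereocentre that bears a phenyl ring, one hydrogen and the ester oxygen O8. O8 links C6 to C1, the carbon of a formate group, and C1 bears one hydrogen and the doubly bonded oxygen O5. The reaction as drawn is `CC(=O)[CH2:4][C@H:6](c1ccccc1)[O:8][CH:1]=[O:5]>>CC(=O)/[CH:4]=[CH:6]/c1ccccc1.[O:8]=[CH:1][OH:5]`. As drawn, from left to right, this step is an ester pyrolysis (syn elimination of an acid from a carboxylic or carbonic ester).

One molecule gives two, and six atoms take part: H4, C4, C6, O8, C1 and O5. The acetyl group and the phenyl ring keep their own bonds as drawn. The H4-C4 bond breaks and the C6-O8 bond breaks, so the ester is cut at its alkyl side and C4 gives up one hydrogen. The H4-O5 bond forms, which places H4 on the carbonyl oxygen of the formate group. O8-C1 rises to a double bond and C1-O5 drops to a single bond, so the two oxygens on C1 exchange roles: O8 becomes the carbonyl oxygen of the acid and O5 its hydroxyl oxygen. At the saddle point the six reacting atoms form a ring, and the acetyl carbonyl group lies s-cis to the forming C4-C6 double bond. C4-C6 rises to a double bond in `CC(=O)/[CH:4]=[CH:6]/c1ccccc1`, where C4 bears the acetyl group and one hydrogen, C6 bears the phenyl ring and one hydrogen, and the two groups stand trans as drawn. The other product, `O=CO`, is formic acid.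

Gas phase, electronic energies, barriers from the reactant at its lowest located minimum; the geometries come from B3LYP-D3(BJ)/def2-SVP. Between B3LYP-D3(BJ)/def2-SVP and B3LYP-D3(BJ)/def2-TZVP this step's barrier moves by -1.1 kcal/mol: from 36.0 kcal/mol to 34.9 kcal/mol. Of its class 151 steps are computed alike: for them that move has a median of -1.1 kcal/mol, and eight of ten lie between -1.7 kcal/mol and 0.0 kcal/mol: this step lies inside that span. In eight of ten or more of these steps the class's median, added to the barrier at B3LYP-D3(BJ)/def2-SVP, gave the barrier at B3LYP-D3(BJ)/def2-TZVP to within 1.1 kcal/mol: on a next step of the class computed alike allow for that much. For this step the sum is 34.9 kcal/mol and the barrier at B3LYP-D3(BJ)/def2-TZVP 34.9 kcal/mol: 0.0 kcal/mol apart, within the allowance; with nothing added the two barriers lie 1.1 kcal/mol apart; this step is one of the 151 steps counted. On the same geometries the more reliable ωB97M-V/def2-TZVP gives this step a barrier of 42.1 kcal/mol.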